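`[O:4]=[C:1]=[CH2:2].C=[C:8](C#N)[NH:5]C`

The forecaster's first thought on seeing the two reactants would be a lone pair looking for a partner. The forecaster pictured N5 using its lone pair on C1, the central carbon of the ketene. It reasoned that C2 would pick up negative charge and would hand it on to C8. The forecaster thought the cyano group on C8 would help that carbon accept C2 while the nitrogen is expelled. It reasoned that a four-membered ring with three bonds changing at once should cost energy, and it expected that cost to be softened because the two partners should be polarised in the right sense. The forecaster expected the new carbon-carbon contact to be long at the saddle point. It expected the old nitrogen-carbon bond to be only moderately stretched, because it thought that cleavage would come behind the carbon-carbon bond formation. The forecaster judged that a strongly exothermic step and a tight four-centre geometry would pull in opposite directions, so it expected a central transition state.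

Now let us put the structures on the board ourselves. The ketene is `[O:4]=[C:1]=[CH2:2]`, the second reactant is `C=[C:8](C#N)[NH:5]C`, and the single product is `C=[C:8](C#N)[CH2:2][C:1](=[O:4])[NH:5]C`. Between reactants and product, C2-C8 forms, N5-C1 forms and N5-C8 breaks. The reacting atoms N5, C1, C2 and C8 make a ring of four at the saddle point. In the product C1 carries O4, N5 and C2, and C8 keeps its methylene end and its cyano group.

What does the geometry look like? The calculation gives lengths of 1.96 Å for C2-C8 and 1.56 Å for N5-C1 and 1.68 Å for N5-C8 at the transition state. Around the nitrogen we note that N5-C8 at the transition state, 1.68 Å, is longer than N5-C1, 1.56 Å.

Before we talk about bond orders, a word on terms: by bond order is meant the Wiberg bond order in the IAO basis, by charge the IAO charge, at B3LYP-D3(BJ)/def2-SVP on the data set's geometries. For the three forming and breaking bonds the calculation gives a C2-C8 bond order of 0.52 at the transition state, an N5-C1 bond order of 0.78 and an N5-C8 bond order of 0.68. As shares of each bond's change: C2-C8 has made 52% of its change in bond order, N5-C1 has made 63% of its change in bond order, and N5-C8 has made 41% of its change in bond order. Over the three bonds, on average the three forming and breaking bonds stand at 52% of their change in bond order. Inside the ketene fragment the calculation gives a C2-C1 bond order of 1.16 and a C1-O4 bond order of 1.87. The charges around the ring come out as a charge of 0.43 e on C1, a charge of -0.43 e on C2 and a charge of -0.19 e on N5. On the last ring atom we find a charge of 0.09 e on C8.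

Now we need energies, and a convention for them: what follows is electronic energy at B3LYP-D3/TZVP in the gas phase wherever nothing else is named, with each barrier counted from the separate reactants, each as the data set optimised it on its own. The saddle point and the energies, at B3LYP-D3/TZVP, come from the RGD1 data set, which assigned the saddle point to this reaction with a trained classifier and reports no path followed from it at a DFT level; ours, on the data set's geometries, are the bond orders and charges, at B3LYP-D3(BJ)/def2-SVP. For the forward direction the calculation gives a barrier of 53.5 kcal/mol in electronic energy at B3LYP-D3/TZVP in the gas phase (above the separate reactants, each as the data set optimised it on its own). For the balance of the two sides it gives a reaction energy in electronic energy at B3LYP-D3/TZVP in the gas phase (between the molecules of the two sides, each as the data set optimised it on its own) that comes to -38.9 kcal/mol. For the way back it gives a 92.4 kcal/mol reverse barrier in electronic energy at B3LYP-D3/TZVP in the gas phase (above the product as the data set optimised it on its own).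

We go through the items one at a time. On the new carbon-carbon bond: the blind forecast of 2.20 Å for C2-C8 at the transition state came out 0.24 Å too long. On the breaking bond at nitrogen: the forecast of 1.60 Å for N5-C8 came out 0.08 Å too short, which counts as a hit. On the position of the saddle point: the blind forecast that the transition state would be central holds: the transition state is central. On the height of the barrier: the blind forecast of 31.0 kcal/mol for the barrier in electronic energy at B3LYP-D3/TZVP in the gas phase (above the separate reactants, each as the data set optimised it on its own) came out 22.5 kcal/mol too low.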